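Bonds to make and break, read straight from `FC[C:8]#[CH:5].Cl[B:6](Cl)[Cl:3]>>FC/[C:8](=[CH:5]/[Cl:3])[B:6](Cl)Cl`: C8-B6 is new, C5-Cl3 is new, and B6-Cl3 is lost.

The step drawn here, read from left to right, is a haloboration of an alkyne, boron and the halogen adding to one side over four centres.

Left side, two molecules. `[CH:5]#[C:8]CF` is a three-carbon terminal alkyne: C5 is the end carbon with its single hydrogen, and C8 is the inner alkyne carbon, which carries the fluoromethyl group, its fluorine two bonds from C8. `Cl[B:6](Cl)[Cl:3]` is boron trichloride, with three equivalent chlorines on B6 as drawn; the label Cl3 marks the one that changes partner. Right side, one molecule: `FC/[C:8](=[CH:5]/[Cl:3])[B:6](Cl)Cl`, a chloroalkene with a dichloroboryl group on C8 and a chlorine on C5. C8-C5, a triple bond on the left, stands as a double bond on the right. That double bond carries stereo marks in the drawing: B6 and Cl3 are cis across it, and the fluoromethyl group is trans to Cl3. C5 is a carbon bearing one hydrogen and one chlorine on the product side, and C8 bears no hydrogen on either side.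

Both reaction energies are differences between the separate, relaxed molecules of the two sides, product side less reactant side; everything here is at B3LYP-D3(BJ)/def2-SVP in the gas phase, the geometries and harmonic frequencies too; the class is one in which two molecules become one; free energies are for ideal gases at 298.15 K, each species at 1 atm.

In electronic energy the reaction energy is -23.3 kcal/mol, in free energy -9.4 kcal/mol: this step's correction comes to +13.9 kcal/mol.

By itself the entropy term is +11.4 kcal/mol: of two molecules' translation and rotation only one molecule's is left in the product; beside the entropy term stands +2.5 kcal/mol of zero-point energy and thermal enthalpy.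

Taking every class together, over 22,021 computed steps in which two molecules become one, none larger than 28 non-hydrogen atoms, the corrections have their median at +18.1 kcal/mol; +16.1 kcal/mol to +19.7 kcal/mol holds four in five; so a step of no known class is estimated by its electronic reaction energy plus 18.1 kcal/mol, with 2.0 kcal/mol as the margin. That count is mostly of cycloadditions, though, and a whole class of any kind can lie outside its margin, often at about 15 kcal/mol.

For the 62 steps counted in this class alone the correction has a median of +13.7 kcal/mol and spans +12.6 kcal/mol to +14.6 kcal/mol in four cases of five; this step lies inside that range.

For a further step of the class: add 13.7 kcal/mol to its electronic reaction energy to obtain the one in free energy; margin 1.1 kcal/mol, that range's farthest reach from its median; such a margin covers the correction alone and says nothing of how accurate either reaction energy is.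

The coarser rule, worked on this step, gives -5.2 kcal/mol where the calculation has -9.4 kcal/mol: 4.2 kcal/mol apart, outside the coarser rule's margin of 2.0 kcal/mol.

With the class's median instead, -23.3 kcal/mol plus 13.7 kcal/mol makes -9.6 kcal/mol, 0.2 kcal/mol away from the computed -9.4 kcal/mol, inside the class's margin of 1.1 kcal/mol; the nearer estimate is the class's.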